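Starting at the reactant end of the path, where no bond has begun to change, the step as drawn is `CCC=[C:5]=[O:7].CC[C:8](C)=[C:1]=O>>CC/C=[C:5]1\[O:7][C:1](=O)[C@@:8]1(C)CC`. The step drawn here, read from left to right, is a [2+2] cycloaddition of two ketenes to a 4-alkylidene beta-lactone (the diketene type).

At this end there are two separate ketenes, and nothing joins them. The molecule `CCC=[C:5]=[O:7]` has its ketene unit at C5 and O7: C5 is the central carbon, double-bonded to O7 on one side and to a neighbouring carbon on the other. That neighbouring carbon bears an ethyl group and one hydrogen. The molecule `CC[C:8](C)=[C:1]=O` has C1 as its central carbon, double-bonded to C8 on one side and to an unlabelled oxygen on the other. C8 is the end carbon of this ketene and bears one methyl group and one ethyl group, with no hydrogen on it.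

Now the changes, atom by atom. Two bonds form. C8-C5 is a new bond between the carbon carrying methyl and ethyl and the central carbon of the other ketene. C1-O7 is a new bond between the central carbon of that same ketene and the oxygen of the other. C8-C1 drops to a single bond. C5-O7 drops to a single bond. Two double bonds stay as drawn: the one from C5 to its neighbouring carbon and the one from C1 to its unlabelled oxygen.

The product is `CC/C=[C:5]1\[O:7][C:1](=O)[C@@:8]1(C)CC`. Its ring has four members, three carbons and one oxygen. Going round it, C5 is bonded to O7, O7 to C1, C1 to C8, and C8 to C5. Outside the ring, C5 carries the double bond to the carbon with the ethyl group and the hydrogen, and C1 carries the carbonyl oxygen. C8 is a quaternary carbon with methyl, ethyl, C1 and C5 on it, and it is drawn as a stereocentre.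

For the reacting atoms, then: C8 is the one with alkyl groups directly on it, C5 has the ethyl-bearing carbon next to it, C1 has its oxygen, and O7 starts out bonded to C5 alone. The bonds to watch along the path are C8-C5 and C1-O7. Where between the two ketenes and the product does the saddle point lie, and how does this step stand among its like?

At B3LYP-D3(BJ)/def2-SVP in the gas phase: electronic energies, counted from the complex of the two partners; a bond's progress is the share made of its change in Wiberg bond order between the path's two ends. This step's barrier is 20.0 kcal/mol and its reaction energy -29.0 kcal/mol. The saddle point in numbers: C8-C5 1.68 Å (bond order 0.68) and C1-O7 2.44 Å (bond order 0.12). 41%: so far, on the mean, the two forming bonds have come at the saddle point; over 251 steps of the class, computed alike, the median is 33%, and the middle eight tenths run from 26% to 44%: this step lies inside that span. These steps split at their median reaction energy, -30.8 kcal/mol: the more downhill half has its saddle points at a median of 28%, the other half at 39%: in this class the bonds have come less far at the saddle points of the more downhill steps; this step is of the less downhill half. Beside two other classes computed alike, from the most downhill on, each with its median reaction energy and the median of how far the bonds have come at its saddle points: a Diels-Alder reaction, 3,848 steps: -34.9 kcal/mol, 35%; this step's class, 251 steps: -30.8 kcal/mol, 33%; a [1,5]-sigmatropic shift of a silyl group around a cyclopentadiene ring, 152 steps: +1.4 kcal/mol, 51%. In 97 of every 100 steps of this step's class the bond that stands in C8-C5's place is further along at the saddle point than the one in C1-O7's, in 0 the other way round; in 3 the two are level or no call can be made; in this step C8-C5 is the further along. Eight of ten or more of the steps of this step's class keep within 11 points of its median; allow for as much on a next step of the class; less far the more downhill that next step is.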